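The bonds to make and break carry their atom labels in this drawing: `C=[CH:1][N:4]=[C:5](C)[CH3:8]>>C=[C:1]=[N+:4]=[C-:5]C.[CH4:8]`. In this step, as in every member of its class, a carbon-hydrogen bond forms, a carbon-carbon bond breaks, a carbon-hydrogen bond breaks and a carbon-nitrogen single bond becomes a double bond; the members are steps that start from one molecule, all from two public data sets and recomputed here. Membership goes by the changing bonds and by which of them share an atom, not by what else the molecule bears; the largest member has 10 non-hydrogen atoms.

C8-H1 forms, C8-C5 breaks and C1-H1 breaks, all in the same step, and C1-N4 rises to a double bond. The starting molecule, `C=[CH:1][N:4]=[C:5](C)[CH3:8]`, is an open-chain imine with a vinyl group on its nitrogen. C1 is the inner carbon of that vinyl group: it carries H1, its one hydrogen, a double bond to the terminal methylene carbon and a single bond to N4. N4 carries no hydrogen and has a double bond to C5. C5 carries two methyl groups, and one of them is C8, with three hydrogens of its own. H1 is attached to one neighbour of N4 and C8 to the other. The step has two products. One is methane, `[CH4:8]`, made up of C8, its three hydrogens and H1. The other, `C=[C:1]=[N+:4]=[C-:5]C`, has five heavy atoms in a chain. In it C1 bears no hydrogen and has a double bond on each side, N4 is drawn with a positive formal charge, and C5 is drawn with a negative formal charge and bears one methyl group.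

Both barriers count from the minimum at the reactant end of the path, at B3LYP-D3(BJ)/def2-SVP in the gas phase, with geometries and harmonic frequencies of that level; in this class one molecule passes through the saddle point. The energy that vibrations keep at absolute zero, the zero-point energy, differs between starting point and saddle point: that difference is added to the electronic barrier. A correction of -5.7 kcal/mol leads from this step's barrier of 89.8 kcal/mol in electronic energy to 84.1 kcal/mol with zero-point energy. In the 69 steps counted for this class the median correction is -5.8 kcal/mol, four in five from -6.5 kcal/mol to -4.4 kcal/mol; this step's correction lies inside that range. For a further step of the class: its electronic barrier less 5.8 kcal/mol, margin 1.4 kcal/mol: enough in at least four of five counted steps. Applied here the rule yields 84.0 kcal/mol, the calculation 84.1 kcal/mol; that leaves 0.1 kcal/mol, which is inside the margin.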